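`C[C@@H:7]([OH:4])[C@H:5](O)[O:6]O`

Two neighbouring carbons carry the oxygen groups of this hydroperoxide: C7 bears a methyl group, a hydrogen and the hydroxyl oxygen O4, and C5 bears a hydrogen, a second hydroxyl group and the hydroperoxy group attached through O6, as drawn in `C[C@@H:7]([OH:4])[C@H:5](O)[O:6]O>>C[C@H:7]([O:6]O)[CH:5](O)[OH:4]`. Two carbon-oxygen bonds form and two carbon-oxygen bonds break: this step and the other members of its class, steps that start from one molecule, taken from two public data sets and computed anew, share this pattern of bonds. The class takes in which changing bonds share an atom and leaves out all else in a structure; in size the members go up to 9 non-hydrogen atoms. The reactant is an open chain of three carbons, with the methyl carbon at one end, C5 at the other and C7 between them, and both C7 and C5 are stereocentres as drawn. O4 starts on C7 with its hydrogen; O6 starts on C5 and carries the outer oxygen of the hydroperoxy group, which bears a hydrogen. The two oxygens O4 and O6 trade carbons. C7-O4 breaks and C5-O4 forms, which places the hydroxyl group on C5; C5-O6 breaks and C7-O6 forms, which places the hydroperoxy group on C7. At the saddle point the reacting atoms C5, O4, C7 and O6 form a ring of four atoms. The product is a geminal diol with a hydroperoxy group on the neighbouring carbon: C5 now bears two hydroxyl groups, and O6 is the link from C7 to the hydroperoxy group. With its pair of hydroxyl groups, C5 is no longer a stereocentre. On geometries from B3LYP-D3(BJ)/def2-SVP throughout: electronic energies in the gas phase, with barriers from the minimum at the reactant end of the path. The barrier of this step: 79.9 kcal/mol at B3LYP/def2-SVP; 79.3 kcal/mol at B3LYP-D3(BJ)/def2-SVP; the move, -0.6 kcal/mol. Its class, 127 steps computed alike, has a median of -0.3 kcal/mol for that change, with eight of ten from -0.6 kcal/mol to 0.0 kcal/mol: this step lies at the lower edge of that span. In the median the class hardly moves, by -0.3 kcal/mol: what matters is the allowance; take the barrier at B3LYP/def2-SVP of a next step computed alike and add the median of its class; the barrier at B3LYP-D3(BJ)/def2-SVP should lie within 0.3 kcal/mol of that: eight of ten or more of the counted steps lay inside. If nothing is added, this step's barrier at B3LYP/def2-SVP is 0.6 kcal/mol off the one at B3LYP-D3(BJ)/def2-SVP; the class's median added gives a sum of 79.6 kcal/mol, 0.3 kcal/mol away: within the allowance. This step is itself among the 127 steps counted.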